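Start with what you can read off the drawing. Here are the two partners: `C[C:6]#[N+:1][CH2-:5]` and `C/[CH:7]=[CH:2]\C1OCCO1`. Take the charged partner. C5 is a bare methylene end with two hydrogens and a formal negative charge, and it is bonded to N1. N1 carries the formal positive charge and is triple-bonded to C6, and C6 bears a methyl group. Now take the other partner, where the double bond runs between C7 and C2. C7 bears a methyl group and C2 bears the dioxolane ring. That ring has five atoms, two of them oxygen, and the carbon between the oxygens is the one attached to the alkene.

What can these two do with each other? Each end of the charged partner must find a carbon of the double bond, and there are two ways to pair them. Path 1 joins the methyl-bearing C6 to the methyl-bearing C7: C6-C7 forms, and C5-C2 forms. Drawn out, that is `C[C:6]#[N+:1][CH2-:5].C/[CH:7]=[CH:2]\C1OCCO1>>C[C:6]1=[N:1][CH2:5][C@H:2](C2OCCO2)[C@@H:7]1C`. Path 2 swaps the partners: C6-C2 forms, and C5-C7 forms. Drawn out, that is `C[C:6]#[N+:1][CH2-:5].C/[CH:7]=[CH:2]\C1OCCO1>>C[C:6]1=[N:1][CH2:5][C@H:7](C)[C@@H:2]1C1OCCO1`. On both paths C7-C2 drops to a single bond, and N1-C6 drops from a triple to a double bond. The product of each path holds a new five-membered ring with one nitrogen in it, and the two products differ in where the methyl group and the dioxolane ring stand on that ring.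

Which pairing should have the lower barrier? Let me give you a blind forecast made from the structures alone. The forecaster reasoned that C5 would be the nucleophilic, open end of the dipole, but was probably mistaken about the polarity: in a simple nitrile ylide like this one, the nucleophilic end is usually the nitrile carbon, C6. In keeping with its view of C5, it reasoned that C6 would be the more electrophilic and more encumbered end. The forecaster thought that the two oxygens of the ring would draw electron density from C2. It thought that C7 would stay comparatively rich in electrons, which is probably mistaken: with these substituents C7 should be the poorer of the two alkene carbons. The forecaster argued that the small C5 would be best matched to C2, and that C6 should then pair with C7. On path 2 the large ring at C2 would face the substituted end of the dipole, and C5 would attach to what the forecaster took to be the weaker electronic match at C7. The forecaster expected that path 1 would have the lower barrier.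

Unless the sentence names something else, read every energy as electronic energy at ωB97M-V/def2-TZVP on geometries from B3LYP-D3(BJ)/def2-SVP in the gas phase and every barrier as measured from the separated molecules. On the two barriers: the blind forecast that path 1 would have the lower barrier does not hold: the barrier in electronic energy above the separated molecules at ωB97M-V/def2-TZVP//B3LYP-D3(BJ)/def2-SVP in the gas phase on path 1, 5.1 kcal/mol, and that on path 2, 4.5 kcal/mol, are about the same.

What do the two transition states look like, then? Begin with the new bonds on path 1. C6-C7 at the transition state of path 1, 2.44 Å, is shorter than C5-C2, 2.53 Å. To follow each new bond you need a scale: bond orders are Wiberg bond orders in the IAO basis, at B3LYP-D3(BJ)/def2-SVP. C6-C7 has covered 23% of the way to its product bond order at the transition state of path 1, and C5-C2 has covered 21% of the way to its product bond order. C6-C7 and C5-C2 are about equally far along at the transition state of path 1.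

Then path 2, where the alkene carbons change partners: C5-C7 at the transition state of path 2, 2.54 Å, is longer than C6-C2, 2.45 Å. C6-C2 has covered 21% of the way to its product bond order at the transition state of path 2, and C5-C7 has covered 23% of the way to its product bond order. At the transition state of path 2, C5-C7 and C6-C2 are about equally far along.

And where do these saddle points stand along the way from partners to ring? The transition state is early in both paths.

Set the two barriers side by side once more: the barrier in electronic energy above the separated molecules at ωB97M-V/def2-TZVP//B3LYP-D3(BJ)/def2-SVP in the gas phase of path 2 and that of path 1 lie 0.6 kcal/mol apart, which counts as about the same. Path 2 and path 1 lie too close to name a winner.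

What about the far end of each path, once the ring is closed? The reaction energy in electronic energy between the separate, relaxed molecules of the two sides at ωB97M-V/def2-TZVP//B3LYP-D3(BJ)/def2-SVP in the gas phase on path 1, -80.3 kcal/mol, and that on path 2, -80.1 kcal/mol, are about the same.

Last, here is a second pair of barriers for you to set beside those. First comes a barrier on path 1 of 1.9 kcal/mol in electronic energy above the separated molecules at B3LYP-D3(BJ)/def2-SVP in the gas phase. Next comes a barrier on path 2 of 0.9 kcal/mol in electronic energy above the separated molecules at B3LYP-D3(BJ)/def2-SVP in the gas phase.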